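`CC(C)(C)[C@@H:4]1[CH:5]=[CH:8][CH2:9][C:7](=O)[O:3]1>>CC(C)(C)/[CH:4]=[CH:5]\[CH:8]=[CH2:9].O=[C:7]=[O:3]`

`O=[C:7]1[CH2:9][CH:8]=[CH:5][C@H:4](C2CCCC2)[O:3]1>>O=[C:7]=[O:3].C1CCC(/[CH:4]=[CH:5]\[CH:8]=[CH2:9])C1`

The pair shown is made of two reactions of a single class: from left to right as drawn, a retro-hetero-Diels-Alder loss of carbon dioxide from a 3,6-dihydro-2-pyranone to a diene each time.

One change separates the two: the tert-butyl member carries a tert-butyl group on C4, and the cyclopentyl member carries a cyclopentyl group on that same atom. The labels run alike in both drawings, so one account of the bonds covers both reactions. Left-hand side: one molecule each, a six-membered ring made of O3, C7, C9, C8, C5 and C4, with a carbonyl oxygen on C7. Right-hand side: two molecules each, carbon dioxide, built from C7, O3 and that carbonyl oxygen, and an open-chain diene running C4, C5, C8, C9. Gone on the right: C9-C7 breaks and C4-O3 breaks, which opens the ring in two places. C9-C8 rises to a double bond, C5-C4 rises to a double bond, and O3-C7 rises to a double bond. C8-C5 drops to a single bond. Note for later: the changed group sits directly on C4, an atom whose bonds change, on both sides. On the left C4 holds O3 and the group; on the right C4 is a diene terminus, double-bonded to C5, with the group on it, at the chain end opposite C9.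

Lower means more negative or less positive, and a lower member is named only where the two differ by more than 1.0 kcal/mol; a reaction energy is, for both members, the difference between the separate, relaxed molecules of the two sides, left-hand side subtracted from right-hand side; reactants and products keep the structures optimised at B3LYP-D3(BJ)/def2-SVP, at whichever level their energy is computed; neither the kind of energy nor the medium changes: each number is an electronic reaction energy in the gas phase.

At B3LYP-D3(BJ)/def2-SVP, 7.8 kcal/mol is computed as the reaction energy of the tert-butyl member, 4.9 kcal/mol as that of the cyclopentyl member: a difference of 2.9 kcal/mol, and the cyclopentyl member lies lower.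

The reaction energies at B3LYP-D3(BJ)/def2-TZVP are 0.8 kcal/mol (the tert-butyl member) and -2.4 kcal/mol (the cyclopentyl member), so that the cyclopentyl member lies 3.2 kcal/mol lower.

Run the cyclopentyl member's reaction forwards and the tert-butyl member's backwards, on paper: the energy of that exchange is the cyclopentyl member's reaction energy less the tert-butyl member's.

On going from B3LYP-D3(BJ)/def2-SVP to B3LYP-D3(BJ)/def2-TZVP the reaction energy of the tert-butyl member shifts by -7.0 kcal/mol, the one of the cyclopentyl member by -7.3 kcal/mol; the difference was -2.9 kcal/mol and becomes -3.2 kcal/mol: a change of 0.3 kcal/mol.

In this class, where 387 pairs of 306 reactions are counted, a reaction energy shifts by 6.6 kcal/mol in the median, a difference by 0.3 kcal/mol (sizes only); eight in ten differences change by 0.8 kcal/mol at most; 285 pairs can be ranked at B3LYP-D3(BJ)/def2-SVP, and at B3LYP-D3(BJ)/def2-TZVP the ranking is unchanged in 259, reversed in none and lost, as too close, in 26; this pair was itself counted.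

Looking ahead to the next pair of this class, estimate the difference at B3LYP-D3(BJ)/def2-TZVP by the one at B3LYP-D3(BJ)/def2-SVP; eight times out of ten the two lie within 0.8 kcal/mol; of the 285 ranked pairs the ranking survives in 259; one reaction energy alone shifts by 6.6 kcal/mol in the median, at least double the 0.3 kcal/mol of a difference; what is measured is the change of level, not the error of either level.

Held against that rule, this pair's difference changes by 0.3 kcal/mol, within the rule's 0.8 kcal/mol; the cyclopentyl member stays the lower member, at B3LYP-D3(BJ)/def2-SVP and at B3LYP-D3(BJ)/def2-TZVP.

How often such an estimate holds was counted on some computed cases of the class; for further cases it may hold less often.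

B3LYP-D3(BJ)/def2-TZVP puts the reaction energies too low: on the same geometries ωB97M-V/def2-TZVP gives +8.1 kcal/mol for the tert-butyl member and +4.9 kcal/mol for the cyclopentyl member. In electronic energy the step for the cyclopentyl member is therefore uphill, not downhill.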